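The drawing of `[c:4]1(O)[c:8]([cH:9]ccc1)-[c:2]1[c:1](n[nH][c:5]1[CH2:3]C)-[c:7]1ccc(cc1)OC`, compound P, opens at a methoxy group on a benzene ring; the ring carbon para to that group, C7, is bonded to C1 of a pyrazole ring, and from the neighbouring ring carbon C2 the bond C2-C8 leads to a phenol ring, which makes C2-C8 the moving part. Around C2-C8 of compound P, C5 bears a methylene carbon, C1 bears an aryl ring, C4 bears a hydroxy group and C9 bears a hydrogen. Behind geometries and energies stands a neural network potential named OrbMol v2. The drawing of `c1c(-c2cc[c:17](-[c:12]3[n:10](-[c:11]4[cH:16]ccc5[c:18]4cncc5)[c:15]([CH2:14]C)nn3)cc2)cccc1`, compound Q, starts at the outer phenyl ring of a biphenyl unit, whose inner ring is attached through C17 to C12 of a triazole ring; that ring holds three nitrogen atoms, and its N10 is bonded to C11 on the benzene part of an isoquinoline, giving N10-C11 as the moving part. Next to the axis of compound Q, C15 bears a methylene carbon, C12 bears an aryl ring, C18 belongs to a fused ring and C16 bears a hydrogen. In `c1c[c:26](O)[c:21](-[c:20]2[n:24](nc([cH:23]2)-c2ccccc2)[CH2:27]CO)[cH:19]c1`, compound R, the walk begins at the hydroxy group of a hydroxyethyl chain, whose carbon C27 is bonded to N24 of a pyrazole ring; that ring also carries a phenyl group, and its carbon C20 is bonded to C21 of a phenol ring, with C20-C21 as the moving part. Around C20-C21 of compound R, C26 bears a hydroxy group, C19 bears a hydrogen, N24 bears a methylene carbon and C23 bears a hydrogen. Each shows a rotation about the bond that joins two aromatic rings, through the flat form. How do the barriers of these molecules rank? Going through the plane brings C5 of compound P past C9 and C1 past C4. The twist about C2-C8 of compound P reads 1° at the transition state, against about 60° before the turn and about 60° after the turn, and where C5 of compound P passes C9, H3···H9 closes to 1.86 Å at the saddle. The group joined through C1-C7 of compound P turns as well. The potential was built to copy ωB97M-V/def2-TZVPD. Going through the plane brings C15 of compound Q past C16 and C12 past C18. The twist of one ring against the other of compound Q moves from about 70° through 17° at the transition state to about 70°, and where C15 of compound Q passes C16, H14···H16 closes to 1.90 Å at the saddle point. A turn about C12-C17 of compound Q comes with the motion. At the transition state N24 of compound R faces C19 and C23 faces C26. The twist about C20-C21 of compound R reads 3° in the transition structure, against about 60° before the turn and about 65° after the turn, and where N24 of compound R passes C19, H27···H19 closes to 1.81 Å in the transition state. The group joined through C27-N24 of compound R turns as well. Counting starts at the starting form, with gas-phase electronic energy. The first path crosses a saddle point 14.3 kcal/mol above the start for compound P. A single starting conformer stands behind each barrier. The next path passes over a saddle point 29.4 kcal/mol above the start for compound Q, and the last path carries a barrier of 8.7 kcal/mol for compound R. One saddle point was computed in each molecule, and others may exist. The end of compound P lies at 0.2 kcal/mol against the start, which counts as level, and end minus start of compound Q comes to 0.1 kcal/mol, and the two count as level. Ranked by rising barrier: compound R, compound P, compound Q. Counted from the start, the final form of compound R is 1.5 kcal/mol higher. These molecules differ in more than the groups next to the axis.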